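Read the drawing for what sits where: `N#CC[C:9]1=[CH:3][C@H:1](c2ccccc2)[O:5][C:4](=O)[CH2:6]1>>N#CC[C:9](/[CH:3]=[CH:1]\c1ccccc1)=[CH2:6].O=[C:4]=[O:5]`. The starting material has a six-membered ring. C1 carries the phenyl group and is bonded to the ring oxygen O5 and to C3. C3 is double-bonded to C9, which carries the cyanomethyl group. C4 is a carbonyl carbon, bonded to O5 and to the methylene carbon C6, and C6 is joined to C9.

As drawn, from left to right, this step is a retro-hetero-Diels-Alder loss of carbon dioxide from a 3,6-dihydro-2-pyranone to a diene.

Two bonds must break, C1-O5 and C6-C4. C4 and O5 leave as carbon dioxide, and the remaining chain is the diene, with the phenyl group still on C1. C6-C9, C3-C1 and C4-O5 rise to double bonds, and C9-C3 drops to a single bond.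

The forecaster reasoned that the step was a six-electron retro-cycloaddition, so a single transition state and no intermediate should appear. The path should run in one stage. Stretching C1-O5 was thought to put positive character on a benzylic carbon that the phenyl ring could stabilise. Breaking C6-C4 was expected to leave negative character on C6 that the forecaster mistakenly thought could spread only once the new double bond had formed, though C6 is already allylic to the C9-C3 double bond. On the forecaster's reasoning, C1-O5 should therefore change before C6-C4. The forecaster reasoned that two strong bonds would have to be partly broken at the transition state, and it reasoned that benzylic assistance and the drive to form carbon dioxide would lower the barrier somewhat. The forecaster expected a roughly thermoneutral to modestly exothermic reaction, so the transition state should lie roughly midway.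

Now to the calculation. Energies are given in electronic energy at B3LYP-D3(BJ)/def2-SVP in the gas phase, unless something else is named, and a barrier is counted from the minimum at the reactant end of the path. Charges are IAO charges and bond orders are Wiberg bond orders in the IAO basis.

For C1-O5 and C6-C4, at 23% of the stretch of the path in which the bonds change the electronic energy at B3LYP-D3(BJ)/def2-SVP in the gas phase is 24.4 kcal/mol above the minimum at the reactant end of the path, with C6-C4 at 1.55 Å (bond order 0.91), C1-O5 at 1.89 Å (0.63).

Where does the transition state lie? The transition state comes at 59% of the stretch of the path in which the bonds change. The blind forecast that the transition state would be central holds: judged by how far the bond changes have come, the transition state is central.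

How high does it stand? The calculation arrives at a barrier in electronic energy above the minimum at the reactant end of the path at B3LYP-D3(BJ)/def2-SVP in the gas phase that comes to 37.6 kcal/mol. Beside it stands a barrier in electronic energy above the minimum at the reactant end of the path at ωB97M-V/def2-TZVP//B3LYP-D3(BJ)/def2-SVP in the gas phase that comes to 45.4 kcal/mol. As for the height, the blind forecast of 39.0 kcal/mol for the barrier in electronic energy above the minimum at the reactant end of the path at B3LYP-D3(BJ)/def2-SVP in the gas phase was 1.4 kcal/mol too high, which counts as a hit.

Do the two bonds change together or one after the other? C1-O5 is half changed at 40% of the stretch of the path in which the bonds change, while C6-C4 is half changed at 66% of that stretch. At the transition state, C6-C4 is less advanced than C1-O5. The sequence: the blind forecast that C1-O5 would change before C6-C4 along the path holds: along the path C1-O5 changes before C6-C4. On the shape of the path, the forecast that the path would run in one stage holds: the path has a single stage.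

For C6-C4 and C1-O5 again, at 96% of the stretch of the path in which the bonds change the electronic energy at B3LYP-D3(BJ)/def2-SVP in the gas phase is 20.4 kcal/mol above the minimum at the reactant end of the path, with C6-C4 at 2.31 Å (bond order 0.10), C1-O5 at 2.54 Å (0.02).

The point at 96% of that stretch is not the path's end: its energy stands 20.7 kcal/mol above the minimum at the product end of the path. The calculation gives a -0.3 kcal/mol reaction energy in electronic energy between the minima at the two ends of the path at B3LYP-D3(BJ)/def2-SVP in the gas phase.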